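Start with what the drawing itself can vouch for: `C1CC1[N+:5](=[CH2:6])[O-:1].C[C:8](CO)=[CH2:7]>>C[C@:8]1(CO)[CH2:6][N:5](C2CC2)[O:1][CH2:7]1`. In the left-hand molecule, N5 carries the formal positive charge and a cyclopropyl group. O1 carries the formal negative charge, and C6 is a methylene end doubly bonded to N5, so O1 and C6 are the two ends of a three-atom unit around N5. In the right-hand molecule, C7 is a methylene end doubly bonded to C8, and C8 bears a methyl group and a hydroxymethyl group.

As drawn, from left to right, this step is a 1,3-dipolar cycloaddition of a nitrone to an alkene.

Reading the two sides against each other, two new bonds appear: C6-C8 forms, and O1-C7 forms. C6-N5 drops to a single bond, and so does C8-C7. Between the two ends stands a saddle point of endo shape.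

What has to be known about it? How high does it stand above the starting molecules? And is that height a single number at all, or does it change with what one chooses to quote? Before accepting any value, a careful reader asks for its terms. First the terms: the setting, unless another is named: electronic energy, ωB97M-V/def2-TZVP//B3LYP-D3(BJ)/def2-SVP, the gas phase, with a barrier measured from the separated molecules. On those terms, the calculation arrives at a barrier of 16.6 kcal/mol at ωB97M-V/def2-TZVP//B3LYP-D3(BJ)/def2-SVP in the gas phase, in electronic energy, above the separated molecules.

What becomes of this value if the structures stay put and only the method for the energy changes? One set of structures, the saddle point and the minima on both sides as optimised at B3LYP-D3(BJ)/def2-SVP, gives a barrier in electronic energy above the separated molecules in the gas phase of 10.8 kcal/mol at B3LYP-D3(BJ)/def2-SVP, 10.8 kcal/mol at B3LYP-D3(BJ)/6-31G(d), 15.3 kcal/mol at M06-2X/6-311+G(d,p) and 16.6 kcal/mol at ωB97M-V/def2-TZVP.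

Each of those values still has to be held against the level that produced the geometry. For the first comparison, set against B3LYP-D3(BJ)/def2-SVP, B3LYP-D3(BJ)/6-31G(d)//B3LYP-D3(BJ)/def2-SVP moves the barrier, counted from the separated molecules, by 0.0 kcal/mol: the two values count as about the same; both barriers are in electronic energy in the gas phase. For the second, set against B3LYP-D3(BJ)/def2-SVP, M06-2X/6-311+G(d,p)//B3LYP-D3(BJ)/def2-SVP raises the barrier, counted from the separated molecules, by 4.5 kcal/mol; both barriers are in electronic energy in the gas phase.

One question remains about the barrier: what happens once the gas phase gives way to a continuum around the molecules? Take toluene first, under its two models. Going from the gas phase to a conductor-like polarizable continuum model of toluene at B3LYP-D3(BJ)/def2-SVP, in electronic energy, raises the barrier, counted from the separated molecules, by 1.5 kcal/mol, and going from the gas phase to the SMD (solvation model based on density) continuum model of toluene at B3LYP-D3(BJ)/def2-SVP, in electronic energy, raises the barrier, counted from the separated molecules, by 1.8 kcal/mol. Now acetonitrile, again under two models. Going from the gas phase to a conductor-like polarizable continuum model of acetonitrile at B3LYP-D3(BJ)/def2-SVP, in electronic energy, raises the barrier, counted from the separated molecules, by 2.8 kcal/mol, and going from the gas phase to the SMD (solvation model based on density) continuum model of acetonitrile at B3LYP-D3(BJ)/def2-SVP, in electronic energy, raises the barrier, counted from the separated molecules, by 2.4 kcal/mol.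

And where does the step lead, once both new bonds stand?

The step shows a reaction energy of -10.9 kcal/mol at B3LYP-D3(BJ)/def2-SVP in the gas phase, in electronic energy, between the minima at the two ends of the path.

The path has a reaction energy of -18.4 kcal/mol at ωB97M-V/def2-TZVP//B3LYP-D3(BJ)/def2-SVP in the gas phase, in electronic energy, between the minima at the two ends of the path.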